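In `C[CH:2]=[N+:3]=[N-:9]`, the carbon C2 carries a methyl group and one hydrogen, and it is bonded to N3, the central atom of the chain that ends in N9. In `C[C:6](C=O)=[CH2:1]`, C6 carries a methyl group and an aldehyde group, and its double-bond partner C1 is a methylene end. The reaction as drawn is `C[CH:2]=[N+:3]=[N-:9].C[C:6](C=O)=[CH2:1]>>C[C@@H:2]1[N:3]=[N:9][CH2:1][C@:6]1(C)C=O`. As drawn, from left to right, this step is a 1,3-dipolar cycloaddition of a diazo compound to an alkene. Two bonds form, C2-C6 and N9-C1. C6-C1 and C2-N3 each drop to a single bond. The atoms C2, N3, N9, C1 and C6 make up the five-membered ring of `C[C@@H:2]1[N:3]=[N:9][CH2:1][C@:6]1(C)C=O`, and C6 now has four carbon neighbours.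

From these structures the forecaster reasoned that the aldehyde group should lower the barrier. It also expected the methyl groups on both molecules to raise the cost at the new quaternary centre C6. The forecaster judged that the barrier should lie somewhat above that of the alkene without its methyl group. For the reaction energy, the forecaster expected a strongly exothermic step because two pi bonds would give way to two sigma bonds. It reasoned that a stable five-membered ring with a nitrogen-nitrogen double bond should add to that.

How high is the climb, and what does the step release? Here the level is ωB97M-V/def2-TZVP//B3LYP-D3(BJ)/def2-SVP in the gas phase, energies are told in electronic energy and a barrier is measured from the separated molecules, save where something else is named. The calculation finds an 11.8 kcal/mol barrier above the separated molecules, in electronic energy at ωB97M-V/def2-TZVP//B3LYP-D3(BJ)/def2-SVP in the gas phase. The blind forecast of 12.0 kcal/mol for the barrier in electronic energy above the separated molecules at ωB97M-V/def2-TZVP//B3LYP-D3(BJ)/def2-SVP in the gas phase proved 0.2 kcal/mol too high, which counts as a hit.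

The same structures can be taken to other levels. One set of structures, the saddle point and the minima on both sides as optimised at B3LYP-D3(BJ)/def2-SVP, gives a barrier in electronic energy above the separated molecules in the gas phase of 8.1 kcal/mol at B3LYP-D3(BJ)/def2-SVP, 6.6 kcal/mol at B3LYP-D3(BJ)/6-31G(d), 8.8 kcal/mol at PBE0-D3(BJ)/def2-TZVP, 11.1 kcal/mol at ωB97X-D/def2-SVP and 11.8 kcal/mol at ωB97M-V/def2-TZVP. Each of these values can be set against the level of the geometry. With B3LYP-D3(BJ)/def2-SVP as the reference, B3LYP-D3(BJ)/6-31G(d)//B3LYP-D3(BJ)/def2-SVP gives a barrier, counted from the separated molecules, that is 1.5 kcal/mol lower, in electronic energy in the gas phase. Next, with B3LYP-D3(BJ)/def2-SVP as the reference, PBE0-D3(BJ)/def2-TZVP//B3LYP-D3(BJ)/def2-SVP moves the barrier, counted from the separated molecules, by no more than 0.7 kcal/mol, in electronic energy in the gas phase: the two values count as about the same. Then, with B3LYP-D3(BJ)/def2-SVP as the reference, ωB97X-D/def2-SVP//B3LYP-D3(BJ)/def2-SVP gives a barrier, counted from the separated molecules, that is 3.0 kcal/mol higher, in electronic energy in the gas phase.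

Solvent comes last. Going from the gas phase to a conductor-like polarizable continuum model of acetonitrile at B3LYP-D3(BJ)/def2-SVP, in electronic energy, moves the barrier, counted from the separated molecules, by 0.1 kcal/mol: the two values count as about the same. Alongside that, going from the gas phase to the SMD (solvation model based on density) continuum model of acetonitrile at B3LYP-D3(BJ)/def2-SVP, in electronic energy, moves the barrier, counted from the separated molecules, by 0.5 kcal/mol: the two values count as about the same. For the other medium, going from the gas phase to a conductor-like polarizable continuum model of toluene at B3LYP-D3(BJ)/def2-SVP, in electronic energy, moves the barrier, counted from the separated molecules, by 0.0 kcal/mol: the two values count as about the same. Alongside that too, going from the gas phase to the SMD (solvation model based on density) continuum model of toluene at B3LYP-D3(BJ)/def2-SVP, in electronic energy, moves the barrier, counted from the separated molecules, by 0.1 kcal/mol: the two values count as about the same.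

Where does the step lead? The path closes with a reaction energy of -31.5 kcal/mol between the minima at the two ends of the path, in electronic energy at ωB97M-V/def2-TZVP//B3LYP-D3(BJ)/def2-SVP in the gas phase. The calculation also gives a reaction energy of -22.8 kcal/mol between the minima at the two ends of the path, in electronic energy at B3LYP-D3(BJ)/def2-SVP in the gas phase. The step has a reaction energy of -35.8 kcal/mol between the separate, relaxed molecules of the two sides, in electronic energy at ωB97M-V/def2-TZVP//B3LYP-D3(BJ)/def2-SVP in the gas phase. The blind forecast of -36.0 kcal/mol for the reaction energy in electronic energy between the separate, relaxed molecules of the two sides at ωB97M-V/def2-TZVP//B3LYP-D3(BJ)/def2-SVP in the gas phase proved 0.2 kcal/mol too low, which counts as a hit.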